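The forecaster pictured a six-membered cycle as soon as it saw the structures. The reactant is `[H]/N=C(\C)CN=C(C)C`, with labels `[H]/N=[C:2](\C)[CH2:5][N:6]=[C:4](C)[CH3:7]`. The products are `[CH2:5]=[N:6][C:4](=[CH2:7])C` and `[H]/N=[CH:2]\C`. As drawn, H7 sits on the methyl carbon C7. C7 is bonded to C4, C4 to N6, N6 to C5, and C5 to the imine carbon C2. C7-H7 breaks, C2-H7 forms and C5-C2 breaks. C7-C4 rises to a double bond, C4-N6 drops to a single bond and C5-N6 rises to a double bond.

How hard should this be? The forecaster reasoned that a methyl carbon-hydrogen bond is strong, so that the hydrogen transfer would cost real energy. It thought that the new carbon-nitrogen double bond would help against an all-carbon analogue. The forecaster argued that cleaving a carbon-carbon bond and a carbon-hydrogen bond in one step should still give a barrier typical of thermal pericyclic fragmentations. For the geometry, the forecaster expected the carbon-carbon bond to be stretched but to remain unbroken, and it expected the migrating hydrogen to sit roughly midway. The forecaster judged that breaking and forming would be roughly synchronous, and it concluded that the transition state would be central.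

What has to be known before any of this can be weighed? To begin with, whether the saddle point is of the kind asked about. The optimised structure has the reacting atoms in a ring of six atoms, and it shows a single imaginary frequency of 1060i cm-1. What moves in that mode? On the side of the hydrogen, of the stretching of the three forming and breaking bonds in the imaginary mode, C7-H7 makes up 49%, and of the stretching of the three forming and breaking bonds in the imaginary mode, C2-H7 makes up 46%. For the heavy atoms, of the stretching of the three forming and breaking bonds in the imaginary mode, C5-C2 makes up 5%. As for the course of the path, the path has a single stage.

Where does the hydrogen stand? Its starting point is C7-H7 at 1.10 Å at the reactant end of the path. At the saddle point the calculation finds C7-H7 at 1.51 Å at the transition state. The forecast of 1.35 Å for C7-H7 was 0.16 Å too short. The other side of the hydrogen is C2-H7 at 1.27 Å.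

How far apart are the two carbons? The bond starts as C5-C2 at 1.52 Å at the reactant end of the path. The saddle point has C5-C2 at 2.06 Å at the transition state. On this distance, the forecast of 2.15 Å for C5-C2 was 0.09 Å too long, which counts as a hit.

Lengths alone do not say how much bonding is left, and a measure is needed. Here the bond orders are of Wiberg's kind, in the IAO basis and the charges are IAO charges, at B3LYP-D3(BJ)/def2-SVP. By that measure C7-H7 has covered 64% of the way to its product bond order at the transition state, and C2-H7 has covered 61% of the way to its product bond order. For the carbon-carbon bond, C5-C2 has covered 57% of the way to its product bond order. The three bonds of the shifting pi system appear as C7-C4 with a bond order of 1.39, C4-N6 with a bond order of 1.43 and C5-N6 with a bond order of 1.42. Does the hydrogen carry charge as it crosses? The computed values are 0.16 e on H7 at the reactant end of the path and 0.15 e on H7 at the transition state. Over the whole set, on average the three forming and breaking bonds stand at 61% of their change in bond order. Now the place of the saddle point on the path: the blind forecast that the transition state would be central does not hold: the saddle point is late.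

What remains is the height, and an energy means nothing until its convention is fixed. For everything below, the level is ωB97M-V/def2-TZVP//B3LYP-D3(BJ)/def2-SVP in the gas phase and the energies are given in electronic energy, unless something else is named; a barrier is counted from the minimum at the reactant end of the path. Between the two ends the calculation gives a reaction energy in electronic energy between the minima at the two ends of the path at ωB97M-V/def2-TZVP//B3LYP-D3(BJ)/def2-SVP in the gas phase that comes to 28.2 kcal/mol. How much does the method matter for the climb? The geometry level itself yields a barrier of 65.4 kcal/mol in electronic energy above the minimum at the reactant end of the path at B3LYP-D3(BJ)/def2-SVP in the gas phase. A second functional yields a barrier of 70.8 kcal/mol in electronic energy above the minimum at the reactant end of the path at M06-2X/def2-TZVP//B3LYP-D3(BJ)/def2-SVP in the gas phase. The reference value is a barrier of 72.2 kcal/mol in electronic energy above the minimum at the reactant end of the path at ωB97M-V/def2-TZVP//B3LYP-D3(BJ)/def2-SVP in the gas phase. The blind forecast of 45.0 kcal/mol for the barrier in electronic energy above the minimum at the reactant end of the path at ωB97M-V/def2-TZVP//B3LYP-D3(BJ)/def2-SVP in the gas phase was 27.2 kcal/mol too low.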